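Bonds that have to change in `N#Cc1ccc([C@H]2C[C@@H:6]3[CH:2]=[CH:4][C@H:7]2[C:1](=O)[O:8]3)cc1>>O=[C:1]=[O:8].N#Cc1ccc([C@H]2C[CH:6]=[CH:2][CH:4]=[CH:7]2)cc1`: C7-C1 and C6-O8 break, C7-C4, C2-C6 and O8-C1 each rise to a double bond, and C4-C2 drops to a single bond. As drawn, from left to right, this step is a retro-Diels-Alder loss of carbon dioxide from the bicyclic adduct of a 2-pyrone and an alkene.

All of this sits on six labelled atoms: C1, C2, C4, C6, C7 and O8. No bond appears between two atoms that are unbonded in the reactant; apart from the two breaks, each change is one of bond order.

The reactant is a single molecule, a bicycle with C6 and C7 as its bridgeheads and three two-atom bridges running between them. One bridge is C2 and C4, joined by a double bond, with C2 attached to C6 and C4 attached to C7, each bearing one hydrogen. Another is the lactone: C7 carries the carbonyl carbon C1, C1 is singly bonded to the ring oxygen O8, and O8 is attached to C6. The third bridge is unlabelled carbon: a methylene on C6 and a methine on C7, and that methine carries the aryl group, a benzene ring with a cyano group para to the attachment point. Any two bridges close a six-membered ring. C6 and C7 each bear one hydrogen; C1 bears none, and has its exocyclic oxygen. The aryl group stands on the neighbour of C7, on no labelled atom.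

The products are two molecules. Carbon dioxide is new, with C1 now bearing two double bonds to oxygen. The other product keeps the six-membered carbon ring, and what is new in it is a pair of ring double bonds, with C6, C2, C4 and C7 each bearing one hydrogen and no oxygen substituent. Of the three stereocentres drawn, the aryl-bearing carbon is the one left.

B3LYP-D3(BJ)/def2-SVP for energies, geometries and harmonic frequencies alike, an ideal gas at 298.15 K and 1 atm; in this class one molecule passes through the saddle point, and barriers count from the reactant at its lowest located minimum. A Gibbs free energy of activation adds to the electronic barrier the changes in zero-point energy, thermal enthalpy and, times minus the temperature, entropy. A correction of -3.0 kcal/mol leads from 32.0 kcal/mol in electronic energy to 29.0 kcal/mol in free energy. The entropy term alone comes to -0.8 kcal/mol: a single molecule keeps its translation and nearly all its rotation on the way to the saddle point. 59 reactions of the class are counted: their median correction is -3.1 kcal/mol, and four of five run from -3.6 kcal/mol to -2.7 kcal/mol; here it lies inside that range. For a further reaction of the class: its electronic barrier less 3.1 kcal/mol, margin 0.5 kcal/mol: enough in at least four of five counted reactions. Here: 28.9 kcal/mol with the median correction, 29.0 kcal/mol by the calculation: 0.1 kcal/mol apart, inside the margin. On the same geometries the more reliable ωB97M-V/def2-TZVP gives this step an electronic barrier of 39.3 kcal/mol.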